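`[CH2:1]=[N+:5]=[N-:9].CC(C)/[CH:7]=[CH:8]/C>>CC(C)[C@H:7]1[CH2:1][N:5]=[N:9][C@@H:8]1C`

`[CH2:1]=[N+:5]=[N-:9].C/[CH:7]=[CH:8]/C>>C[C@H:7]1[CH2:1][N:5]=[N:9][C@@H:8]1C`

As drawn, from left to right, either reaction is a 1,3-dipolar cycloaddition of a diazo compound to an alkene.

The single change: the isopropyl member has an isopropyl group on C7, and the methyl member has a methyl group there. That group stands directly on a reacting atom, the alkene carbon C7. Everything else is shared. The other partner in both is diazomethane, with C1 as its methylene end, N5 as the middle, positively charged nitrogen and N9 as the terminal, negatively charged one. Both alkenes are drawn trans, and C8, the other alkene carbon, carries a methyl group in each member. Two bonds form: C1-C7 and N9-C8. C1-N5 drops to a single bond, C7-C8 drops to a single bond, and no bond breaks as drawn. Each product is a neutral five-membered ring of C1, C7, C8, N9 and N5, with a double bond between the two nitrogens. The ring keeps the varied group on C7 and the methyl group on C8.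

The barriers are told in electronic energy, in the gas phase; the energies at both levels rest on the geometries optimised at B3LYP-D3(BJ)/def2-SVP; no lower barrier is named where the two lie within 1.0 kcal/mol; a barrier means, for both members, the height above the separated molecules.

For the isopropyl member the barrier at B3LYP/def2-SVP is 23.1 kcal/mol, for the methyl member it is 21.7 kcal/mol: the methyl member has the lower one, by 1.4 kcal/mol.

The isopropyl member comes to a barrier of 15.7 kcal/mol at B3LYP-D3(BJ)/def2-SVP, the methyl member to one of 15.4 kcal/mol: the two lie 0.3 kcal/mol apart, too close to call.

The barriers move by -7.4 kcal/mol for the isopropyl member and by -6.3 kcal/mol for the methyl member between B3LYP/def2-SVP and B3LYP-D3(BJ)/def2-SVP: the gap (the methyl member's barrier less the isopropyl member's) goes from -1.4 kcal/mol to -0.3 kcal/mol and so moves by 1.1 kcal/mol.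

Over 122 counted pairs, made of 139 reactions of this class, the median size of a barrier's move is 7.0 kcal/mol, that of a gap's move 0.5 kcal/mol; 1.1 kcal/mol or less holds for eight of ten gaps; the order that is called at B3LYP/def2-SVP, in 102 pairs, stands at B3LYP-D3(BJ)/def2-SVP in 97, is turned round in none and is too close to call in 5; this pair is one of those counted.

When a further pair of the class is taken up, the gap at B3LYP-D3(BJ)/def2-SVP is usually found within 1.1 kcal/mol of the gap at B3LYP/def2-SVP; a single barrier is another matter: its median move, 7.0 kcal/mol, is at least twice the gap's, 0.5 kcal/mol; what is counted is how the change of level carries through a pair, not the error of either level.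

With 1.1 kcal/mol, the move of this pair's gap lies within the 1.1 kcal/mol that eight of ten keep; the pair's order, called at B3LYP/def2-SVP, comes too close to call at B3LYP-D3(BJ)/def2-SVP.

How often such an estimate holds was counted on some computed cases of the class; for further cases it may hold less often.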